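What does somebody have who sees only the structures? This: `CCC(=O)c1cc(C)[c:9]([N:8]=[N+:5]=[N-:7])[n:3]c1>>CCC(=O)c1cc(C)[c:9]2[n:3](c1)[n:7][n:5][n:8]2`. The forecaster thought that the ring nitrogen N3 would attack the terminal azide nitrogen N7. As drawn, from left to right, this step is an azide-tetrazole ring closure.

Before any calculation, what can be read off the drawing? N3 is a member of the six-membered ring and stands next to C9. C9 carries the azide chain through N8, with N5 in the middle and N7 at the far end. N3-N7 is the one new bond drawn, and no bond breaks as drawn. The product holds a five-membered ring fused to the six-membered ring. The six-membered ring also carries a propanoyl group and a methyl group, the methyl on the carbon beside C9.

What could the structures alone suggest about the height of the barrier? The forecaster reasoned that the propanoyl group would lower the donor ability of N3. It reasoned that this should raise the barrier somewhat. The methyl group was thought to have a small effect. The forecaster judged that withdrawal on the ring would help the azide end and would hurt the N3 side. The net barrier should then come out slightly raised.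

And where on the path should the saddle point lie? The forecaster pictured the azide bending and the ring pyramidalizing toward the new bond. It reasoned that a mildly exothermic closure with this much reorganization would put the transition state around the middle of the path. The forming bond should still be long there.

Each of those claims needs a number. Is there one saddle point between the two ends, or several? The path has a single stage, and the transition state has a single imaginary frequency of 253i cm-1.

An energy means nothing until its terms are stated: what follows is electronic energy at ωB97M-V/def2-TZVP on geometries from B3LYP-D3(BJ)/def2-SVP in the gas phase, with each barrier counted from the minimum at the reactant end of the path, wherever nothing else is named. How high is the climb? The calculation gives a barrier that comes to 19.7 kcal/mol above the minimum at the reactant end of the path, in electronic energy at ωB97M-V/def2-TZVP//B3LYP-D3(BJ)/def2-SVP in the gas phase. The blind forecast of 22.0 kcal/mol for the barrier in electronic energy above the minimum at the reactant end of the path at ωB97M-V/def2-TZVP//B3LYP-D3(BJ)/def2-SVP in the gas phase lies 2.3 kcal/mol over the calculated value.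

What separates the two ends of the path? Computed, the balance is a reaction energy that comes to -4.7 kcal/mol between the minima at the two ends of the path, in electronic energy at ωB97M-V/def2-TZVP//B3LYP-D3(BJ)/def2-SVP in the gas phase.

Now the new bond, the one thing the drawing says must form. How long is it at the saddle point? The optimised structure has N3-N7 at 1.99 Å at the transition state. The forecast of 1.95 Å for N3-N7 is 0.04 Å shorter than the calculated value and counts as a hit. In the closed ring the calculation has N3-N7 at 1.36 Å at the product end of the path.

What do the two reacting atoms carry, and what has become of the bonds around them? Bond orders are Wiberg bond orders in the IAO basis and charges are IAO charges, at B3LYP-D3(BJ)/def2-SVP. For the ring nitrogen the calculation has N3 with a charge of -0.31 e at the reactant end of the path and N3 with a charge of -0.18 e at the transition state. For the azide terminus the pair is N7 with a charge of -0.12 e at the reactant end of the path and N7 with a charge of -0.06 e at the transition state.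

How far has each bond come? The saddle point carries an N3-N7 bond order of 0.44, with a C9-N8 bond order of 1.20 and an N5-N7 bond order of 2.11. N3-N7 has covered 36% of the way to its product bond order.

Where on the path, then, does the saddle point stand? The blind forecast that the transition state would be central does not hold: the transition state is early.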